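In `COC(OC)[C:7]([C-:4](C(F)(F)F)[N+:6](C)=[CH2:9])=[O:1]>>COC(OC)[C:7]1=[C:4](C(F)(F)F)[N:6](C)[CH2:9][O:1]1` the one bond to be made is C9-O1, and no bond is drawn as broken. In the same step N6-C9 drops to a single bond and C7-O1 drops to a single bond, while C4-C7 rises to a double bond. The reactant carries a positive formal charge on N6 and a negative one on C4. The trifluoromethyl group stands on C4, a methyl group on N6, and a carbon bearing two methoxy groups on C7. The product has no formal charges left, and its ring has five atoms.

The step drawn here, read from left to right, is a ring closure of an acyl azomethine ylide to a 4-oxazoline.

Two questions stand open. How high is the saddle point between these two structures, and how far does its height depend on the kind of energy quoted? One saddle point can be quoted as several numbers, all correct, and each has to carry its name.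

For the height, a convention comes before any value: here the level is ωB97M-V/def2-TZVP//B3LYP-D3(BJ)/def2-SVP in the gas phase, energies are told in electronic energy and a barrier is measured from the reactant at its lowest located minimum, save where something else is named. On that footing the ring closure has a barrier of 2.5 kcal/mol at ωB97M-V/def2-TZVP//B3LYP-D3(BJ)/def2-SVP in the gas phase, in electronic energy, above the reactant at its lowest located minimum.

What happens to this number once vibration enters? Zero-point energy is the vibrational energy that a molecule keeps even at the absolute zero of temperature. With this term included, the step shows a barrier of 2.3 kcal/mol at ωB97M-V/def2-TZVP//B3LYP-D3(BJ)/def2-SVP in the gas phase, in electronic energy with zero-point energy, above the reactant at its lowest located minimum. As a check on the method behind the geometries, at B3LYP-D3(BJ)/def2-SVP in the gas phase, electronic energy with zero-point energy in place of electronic energy moves the barrier, counted from the reactant at its lowest located minimum, by 0.2 kcal/mol: the two values count as about the same.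

Enthalpy comes next, and here the step has a barrier of 1.9 kcal/mol at ωB97M-V/def2-TZVP//B3LYP-D3(BJ)/def2-SVP in the gas phase, in enthalpy, above the reactant at its lowest located minimum. The same check gives a further clause: at B3LYP-D3(BJ)/def2-SVP in the gas phase, enthalpy in place of electronic energy moves the barrier, counted from the reactant at its lowest located minimum, by 0.6 kcal/mol: the two values count as about the same.

Where does the free energy place the saddle point? The harmonic treatment gives the step a barrier of 2.5 kcal/mol at ωB97M-V/def2-TZVP//B3LYP-D3(BJ)/def2-SVP in the gas phase, in free energy (harmonic, 1 atm), above the reactant at its lowest located minimum. With the low modes handled apart, the saddle point stands at a barrier of 2.4 kcal/mol at ωB97M-V/def2-TZVP//B3LYP-D3(BJ)/def2-SVP in the gas phase, in free energy (low modes after Grimme, 1 atm), above the reactant at its lowest located minimum.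

The last setting is the standard state. For the harmonic treatment, the change of standard state returns a barrier of 2.5 kcal/mol at ωB97M-V/def2-TZVP//B3LYP-D3(BJ)/def2-SVP in the gas phase, in free energy (harmonic, 1 M), above the reactant at its lowest located minimum. With the low modes handled apart, it returns a barrier of 2.4 kcal/mol at ωB97M-V/def2-TZVP//B3LYP-D3(BJ)/def2-SVP in the gas phase, in free energy (low modes after Grimme, 1 M), above the reactant at its lowest located minimum.

Where does the step lead?

The closure shows a reaction energy of -14.9 kcal/mol at ωB97M-V/def2-TZVP//B3LYP-D3(BJ)/def2-SVP in the gas phase, in electronic energy, between the minima at the two ends of the path.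

The geometry method has a reaction energy of -7.4 kcal/mol at B3LYP-D3(BJ)/def2-SVP in the gas phase, in electronic energy, between the minima at the two ends of the path.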